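Two bonds have to be made in `CC(=O)[N-:7]/[N+:4](C)=[N:1]/C.CC(=O)[C:6]#[CH:8]>>CC(=O)[N:7]1[N:4](C)[N:1](C)[CH:8]=[C:6]1C(C)=O`: N1-C8 and N7-C6. None has to break outright; N1-N4 drops to a single bond, and C8-C6, triple in the reactant as drawn, is double in the product. The nitrogens N1, N4 and N7 form a chain, with a formal positive charge on N4 and a formal negative charge on N7. N1 and N4 each bear a methyl group, and N7 bears an acetyl group. C6 carries the second acetyl group and C8 a hydrogen. N1 and N7 are the ends of the chain and C8 and C6 are neighbours, so a ring of five atoms closes. As drawn, from left to right, this step is a 1,3-dipolar cycloaddition of an azimine to an alkyne.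

How high is the saddle point on the way to that ring, and which of its possible numbers is meant by "the barrier"? What does each kind of energy make of it, and from which zero is it counted? Barriers are counted from the separated molecules; unless something else is named they are given in electronic energy, in the gas phase, at ωB97M-V/def2-TZVP//B3LYP-D3(BJ)/def2-SVP. The calculation gives this step a barrier of 6.6 kcal/mol in electronic energy above the separated molecules at ωB97M-V/def2-TZVP//B3LYP-D3(BJ)/def2-SVP in the gas phase. With the zero-point term the step has a barrier of 7.9 kcal/mol in electronic energy with zero-point energy above the separated molecules at ωB97M-V/def2-TZVP//B3LYP-D3(BJ)/def2-SVP in the gas phase. The enthalpy counterpart is a barrier of 7.3 kcal/mol in enthalpy above the separated molecules at ωB97M-V/def2-TZVP//B3LYP-D3(BJ)/def2-SVP in the gas phase. Free energy comes next, and the harmonic treatment on a pressure scale yields a barrier of 21.4 kcal/mol in free energy (harmonic, 1 atm) above the separated molecules at ωB97M-V/def2-TZVP//B3LYP-D3(BJ)/def2-SVP in the gas phase. A separate treatment of the low modes leads to a barrier of 21.7 kcal/mol in free energy (low modes after Grimme, 1 atm) above the separated molecules at ωB97M-V/def2-TZVP//B3LYP-D3(BJ)/def2-SVP in the gas phase. A standard state fixes the reference at which each species enters a free energy, and for a dissolved species that reference is a concentration. On a concentration scale the harmonic treatment returns a barrier of 19.5 kcal/mol in free energy (harmonic, 1 M) above the separated molecules at ωB97M-V/def2-TZVP//B3LYP-D3(BJ)/def2-SVP in the gas phase. The low-mode treatment on that scale returns a barrier of 19.8 kcal/mol in free energy (low modes after Grimme, 1 M) above the separated molecules at ωB97M-V/def2-TZVP//B3LYP-D3(BJ)/def2-SVP in the gas phase.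

All of these figures start from the separated molecules. The two partners also form a complex, the minimum at the reactant end of the path, and this minimum is a zero of its own. Counted from it, the step has a barrier of 16.3 kcal/mol in electronic energy above the complex of the two partners at ωB97M-V/def2-TZVP//B3LYP-D3(BJ)/def2-SVP in the gas phase. The low-mode free energy from that zero is a barrier of 17.3 kcal/mol in free energy (low modes after Grimme, 1 atm) above the complex of the two partners at ωB97M-V/def2-TZVP//B3LYP-D3(BJ)/def2-SVP in the gas phase. The distance between the two zeros comes next. Counted from the complex of the two partners the barrier in electronic energy at B3LYP-D3(BJ)/def2-SVP in the gas phase is 13.7 kcal/mol higher than counted from the separated molecules. The depth of the complex is no sharp number here: in a double-zeta basis close partners borrow each other's basis functions, and that lowers both the complex and the transition state by a few kcal/mol against the separated molecules.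

The path ends at the ring `CC(=O)C1=CN(C)N(C)N1C(C)=O`. The step has a reaction energy in electronic energy between the minima at the two ends of the path at ωB97M-V/def2-TZVP//B3LYP-D3(BJ)/def2-SVP in the gas phase that comes to -57.0 kcal/mol. The path also has a reaction energy in electronic energy between the minima at the two ends of the path at B3LYP-D3(BJ)/def2-SVP in the gas phase that comes to -55.1 kcal/mol.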